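Notes to self on this hydrogen shift, starting from the drawing. The reactant is `C/C(N)=C(/C)NCO`, with labels `C/[C:4](N)=[C:3](/C)[NH:8][CH2:1]O`. C1 is a carbon that carries a hydroxyl group, the migrating hydrogen H1 and the nitrogen N8. N8 has one hydrogen of its own and is joined to C3. C3 bears a methyl group and is double-bonded to C4. C4 bears a second methyl group and a free amino group. The chain to keep in mind is C1, N8, C3, C4, and H1 goes from one end of it to the other.

The product is `C/[C:3](=[NH+:8]\[CH-:1]O)[C@@H:4](C)N`. As drawn, C1-H1 breaks and C4-H1 forms. In the same step C3-C4 drops to a single bond and N8-C3 rises to a double bond. The drawing then puts a formal positive charge on N8 and a formal negative charge on C1, and C4 becomes a carbon with four different neighbours.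

What would one guess from the structures alone? The forecaster reasoned that a neutral conjugated molecule turning into a charge-separated product in the gas phase should be strongly uphill. It reasoned that the hydrogen would have to pass through a constrained cyclic arrangement with a bent geometry, so the barrier was expected to be large. The forecaster argued that the transition state should resemble the high-lying product, so a late transition state was expected. The forecaster pictured the old bond to H1 as largely gone while the new one would still be forming, so the breaking bond was expected to change earlier. The forecaster thought that the reshuffling of the carbon-nitrogen framework would accompany the hydrogen motion, so that the path should run in a single stage.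

Now the calculation. Conventions, to be fixed once for these notes: the level is B3LYP-D3(BJ)/def2-SVP in the gas phase and the energies are given in electronic energy, unless something else is named; a barrier is counted from the minimum at the reactant end of the path. Likewise, charges are IAO charges and bond orders are Wiberg bond orders in the IAO basis.

The place to look on the way up is H1 between its two carbons, at the top of the profile: 35% into the stretch of the path in which the bonds change, the electronic energy at B3LYP-D3(BJ)/def2-SVP in the gas phase stands at 72.5 kcal/mol above the minimum at the reactant end of the path; C4-H1 is 1.35 Å long (bond order 0.56), C1-H1 is 1.79 Å long (0.32). That point is the saddle point, and the climb comes out as a barrier in electronic energy above the minimum at the reactant end of the path at B3LYP-D3(BJ)/def2-SVP in the gas phase that comes to 72.5 kcal/mol. Single points on the same geometries give a barrier in electronic energy above the minimum at the reactant end of the path at ωB97M-V/def2-TZVP//B3LYP-D3(BJ)/def2-SVP in the gas phase that comes to 77.2 kcal/mol. On the height of the barrier, the blind forecast of 45.0 kcal/mol for the barrier in electronic energy above the minimum at the reactant end of the path at B3LYP-D3(BJ)/def2-SVP in the gas phase was 27.5 kcal/mol too low.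

Where does the saddle point sit in terms of the bonds? The blind forecast that the transition state would be late holds: judged by how far the bond changes have come, the transition state is late.

Which of the two bonds to H1 moves at which place? The calculation says that C1-H1 reaches half of its change at 27% of the stretch of the path in which the bonds change, and that C4-H1 reaches half of its change at 30% of that stretch. For the sequence itself: the blind forecast that C1-H1 would change before C4-H1 along the path stays open: the calculation does not settle it.

Does anything happen as a separate event beyond the hydrogen transfer? The forecast that the path would run in one stage holds: along the path the bonds change in one stage.

What remains is to check where H1 stands at the product end of the stretch, and what energy the molecule keeps there: 100% into the stretch of the path in which the bonds change, the electronic energy at B3LYP-D3(BJ)/def2-SVP in the gas phase stands at 62.7 kcal/mol above the minimum at the reactant end of the path; C4-H1 is 1.14 Å long (bond order 0.86), C1-H1 is 2.38 Å long (0.04).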